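`C=CC[N+:5](=[CH2:4])[O-:7].CC(=O)N[CH:8]=[CH2:1]`

The ring to look at has five atoms, N5, C4, C1, C8 and O7, and it stands closed on the right-hand side of `C=CC[N+:5](=[CH2:4])[O-:7].CC(=O)N[CH:8]=[CH2:1]>>C=CC[N:5]1[CH2:4][CH2:1][C@@H:8](NC(C)=O)[O:7]1`. As drawn, from left to right, this step is a 1,3-dipolar cycloaddition of a nitrone to an alkene. On the left are two separate molecules. `C=CC[N+:5](=[CH2:4])[O-:7]` is the nitrone: N5 bears a formal positive charge and is double-bonded to the methylene carbon C4, and O7, bonded to N5, bears a formal negative charge. An allyl group also sits on N5. `[CH2:1]=[CH:8]NC(C)=O` is the alkene partner: its double bond runs from the methylene end C1 to C8, and C8 carries the acetamido group through the amide nitrogen. On the right is one neutral molecule, `C=CC[N:5]1[CH2:4][CH2:1][C@@H:8](NC(C)=O)[O:7]1`, in which the ring is closed. Two bonds are new there: C4-C1 joins the methylene carbon of the nitrone to the methylene end of the alkene, and O7-C8 joins the oxygen to the carbon bearing the acetamido group. Two drawn double bonds are gone: C4-N5 drops to a single bond, and C1-C8 drops to a single bond. The formal charges on N5 and O7 are gone as drawn. C8 is a stereocentre in the product, with its configuration given in the drawing. The transition state of this step is exo, with the acetamido group as the reference group. Both reaction energies are taken between the separate, relaxed molecules of the two sides, the reactant side's energy being taken off the product side's; a single level serves throughout, B3LYP-D3(BJ)/def2-SVP in the gas phase, for geometries and harmonic frequencies too; in this class two molecules become one; 298.15 K, every species an ideal gas at 1 atm. This step has an electronic reaction energy of -32.2 kcal/mol; in free energy it stands at -14.9 kcal/mol: a correction of +17.3 kcal/mol. +14.1 kcal/mol is the entropy term by itself: two freely moving molecules have become one, which trades translation and rotation for vibration; beside the entropy term stands +3.2 kcal/mol of zero-point energy and thermal enthalpy. Over all 22,021 computed steps in which two molecules become one, whatever their class, none larger than 28 non-hydrogen atoms, the median of the corrections is +18.1 kcal/mol and four in five fall between +16.1 kcal/mol and +19.7 kcal/mol; a step of an unknown class can go by this: add 18.1 kcal/mol to its electronic reaction energy, give or take 2.0 kcal/mol. That margin comes from the classes counted, most of them cycloadditions, and does not hold for every class: many steps that join two molecules add only about 15 kcal/mol. Within the class, over 493 counted steps, the correction has its median at +17.5 kcal/mol; +16.6 kcal/mol to +18.5 kcal/mol holds four of five; this step's own correction lies inside that range. On a further step of the class the estimate of the reaction energy in free energy is its electronic reaction energy plus 17.5 kcal/mol, give or take 1.0 kcal/mol (how far that range reaches from its median); the margins told here describe the correction's spread, not the reaction energy's accuracy. Worked on this step, the rule by the count of molecules gives -14.1 kcal/mol; computed: -14.9 kcal/mol; 0.8 kcal/mol apart, inside the count's margin of 2.0 kcal/mol. With the class's median instead, -32.2 kcal/mol plus 17.5 kcal/mol makes -14.7 kcal/mol, 0.2 kcal/mol away from the computed -14.9 kcal/mol, inside the class's margin of 1.0 kcal/mol; the nearer estimate is the class's.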